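Two bonds have to be broken in `CCCc1ccccc1-[c:2]1[n:7][n:5][n:6](C)[n:4]1>>CCCc1ccccc1[C:2]#[N+:4][N-:6]C.[N:7]#[N:5]`: C2-N7 and N6-N5. As drawn, from left to right, this step is a loss of dinitrogen from a 2-substituted tetrazole to a nitrile imine.

The reactant `CCCc1ccccc1-[c:2]1[n:7][n:5][n:6](C)[n:4]1` holds a five-membered ring of one carbon and four nitrogen atoms. Read round the labelled ring, the atoms run C2, N7, N5, N6, N4 and back to C2. C2 is the ring's one carbon, and it carries a benzene ring with a propyl chain in the ortho position. N6 carries a methyl group, and N7, N5 and N4 have no substituent. The reactant as drawn has no formal charges. With C2-N7 and N6-N5 gone, the ring falls into two fragments, one holding the adjacent atoms N7 and N5, the other holding C2, N4 and N6. The fragment with N7 and N5 is dinitrogen, `N#N`, whose two atoms are joined by a triple bond. No bond on the product side joins two atoms that are apart in the reactant. The other fragment is the open chain `CCCc1ccccc1[C:2]#[N+:4][N-:6]C`, the nitrile imine. In it, C2 is drawn with a triple bond to N4, and N4 with a single bond to N6. N4 bears a formal positive charge and N6 a formal negative charge, and the molecule as a whole is neutral. C2 has two bonded neighbours on this side, N4 and the benzene ring carbon, and N6 has two as well, N4 and the methyl carbon.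

Both levels are run on one set of geometries, from B3LYP-D3(BJ)/def2-SVP; the comparison is of electronic energies in the gas phase; a reaction energy is the difference between the separate, relaxed molecules of the two sides. The reaction energy of this step is 22.3 kcal/mol at B3LYP/def2-SVP, 24.8 kcal/mol at B3LYP-D3(BJ)/def2-SVP, a shift of +2.5 kcal/mol. For this class (274 counted steps), the same change of level shifts the reaction energy by +3.6 kcal/mol in the median, by +2.9 kcal/mol to +4.3 kcal/mol in eight of ten; this step, one of those counted, lies under that span. On a further step of the class, add 3.6 kcal/mol to its reaction energy at B3LYP/def2-SVP to estimate the one at B3LYP-D3(BJ)/def2-SVP; 0.7 kcal/mol is the margin (how far that span reaches from its median); the margin tells how well the one level can stand in for the other in this class, not how accurate either is. Applied to this step, the rule turns 22.3 kcal/mol into 25.9 kcal/mol (plus 3.6 kcal/mol); the calculation at B3LYP-D3(BJ)/def2-SVP has 24.8 kcal/mol, a gap of 1.1 kcal/mol, outside the margin.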